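What has to change in the bonds of `C[N@@+:2](c1ccccc1Cl)([CH2:8][C:1]#[CH:3])[O-:9]>>C[N:2](c1ccccc1Cl)[O:9][CH:3]=[C:1]=[CH2:8]`, and how large is the barrier of this step?

C3-O9 has to be made and C8-N2 has to be broken. The step drawn here, read from left to right, is a [2,3] shift of propargylamine N-oxides to O-allenyl hydroxylamines. Start the reactant at its nitrogen. N2 carries a formal positive charge and four substituents: a methyl group, an ortho-chlorophenyl group, O9 and the methylene carbon C8. O9 is bonded to N2 alone and carries the formal negative charge. C8 bears two hydrogens and links N2 to C1. C1 bears no hydrogen and is triple-bonded to C3, the terminal carbon of the three-carbon chain, which bears one hydrogen. O9 and C3 stand at the two ends of the atom chain O9, N2, C8, C1, C3.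

In the product, the new C3-O9 bond gives O9 two neighbours, N2 and C3, and O9 and N2 both carry no formal charge. N2 now bears the methyl group, the aryl group and O9. C1-C8 rises to a double bond, and C3-C1, a triple bond in the reactant, is a double bond in the product. C1 stands between these two double bonds, C3 bears O9 and its hydrogen, and C8 is a terminal methylene group.

The two barriers are taken from the reactant at its lowest located minimum; one level serves throughout, B3LYP-D3(BJ)/def2-SVP, for geometries and harmonic frequencies too; free energies are for an ideal gas at 1 atm, 298.15 K; in this class one molecule passes through the saddle point. Zero-point energy, thermal enthalpy and entropy all change on the way up; the first two changes, and minus the temperature times the third, make the electronic barrier a free energy of activation. The electronic barrier of this step, 12.0 kcal/mol, becomes 10.5 kcal/mol in free energy: the correction amounts to -1.5 kcal/mol. Counted over 36 of the class's steps, the correction has a median of -1.8 kcal/mol; the middle four fifths reach from -2.1 kcal/mol to -0.8 kcal/mol; the step told here lies inside that range. For a further step of the class: its electronic barrier less 1.8 kcal/mol, margin 1.0 kcal/mol: enough in at least four of five counted steps. What the median correction gives here, 10.2 kcal/mol, misses the computed 10.5 kcal/mol by 0.3 kcal/mol: inside the margin. This step's electronic barrier is better taken from ωB97M-V/def2-TZVP, which on the same geometries gives 21.8 kcal/mol.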